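Reading the drawing first: `C/C(=C\Cc1cc(C(=O)O)cc2c1O[C@H](C(C)(C)[OH:4])[C@H]2O)CO.Cn1cc[n+:2]([C:1](C)=O)c1.C[C:3](=O)[O-:8]>>C/C(=C\Cc1cc(C(=O)O)cc2c1O[C@H](C(C)(C)[O:4][C:1](C)=O)[C@H]2O)CO.C[C:3](=O)[OH:8].Cn1cc[n:2]c1`. O4 is the hydroxyl oxygen of the substrate and H4 is its hydrogen. The carbon bearing O4 also carries two methyl groups and the ring carbon beside the ring oxygen. The substrate has other hydroxyl groups and a carboxylic acid too, and none of them changes as drawn. C1 is the acetyl carbon: it carries a methyl group and a carbonyl oxygen, and it is bonded to N2 of the imidazolium ring. The other ring nitrogen bears a methyl group. O8 is the negatively charged oxygen of the acetate, on C3. O4-C1 and H4-O8 form; C1-N2 and O4-H4 break. The left side holds a cation and an anion, and all three products are neutral as drawn.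

What happens here is an acyl transfer from an acyl imidazolium ion to an alcohol, with a carboxylate taking the proton.

The forecaster had the drawings, the bonds that change, the method and what was asked, and no number. The forecaster reasoned that the barrier would depend less on the driving force than on the tightly bound ion pair of the reactants. It thought that acetate would be a very strong base in the gas phase, which should help. The two methyl groups and the neighbouring ring should make the approach of O4 to the carbonyl harder. The ion pair would also have to reorganise to put acetate behind the alcohol. An excellent leaving group and a highly electrophilic acyl carbon should keep the barrier down, but the partial loss of charge separation should push it up again.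

For the transition state, the forecaster reasoned that O4 would have to become nucleophilic before it bonds. It expected the proton to sit largely on O8, leaving an alkoxide-like O4. The forecaster judged the acyl cation so reactive that the new O4-C1 bond should be long at the saddle point.

Now the saddle point. The optimised structure has 1.83 Å for O4-C1 and 1.02 Å for H4-O8 and 1.52 Å for C1-N2 and 1.61 Å for O4-H4 at the transition state. The breaking bonds can be set against O4-H4 measuring 1.00 Å at the path's start and C1-N2 measuring 1.44 Å at the path's reactant end. The forming bonds can be set against O4-C1 measuring 1.36 Å at the end of the path and H4-O8 measuring 0.98 Å at the product end.

The blind forecast of 1.80 Å for O4-C1 at the transition state is 0.03 Å shorter than the calculated value. For the proton's new partner, the guess of 1.10 Å for H4-O8 is 0.08 Å longer than the calculated value.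

The bond orders are Wiberg's, taken from GFN2-xTB. For the proton, the calculation shows an O4-H4 bond order of 0.11 at the saddle beside an H4-O8 bond order of 0.72. C1 shows an O4-C1 bond order of 0.47 next to a C1-N2 bond order of 0.80. At the acetate there is a C3-O8 bond order of 1.22.

How high is it?

Behind both energies and geometries stands OrbMol v2, which is a neural network potential. The potential aims to copy ωB97M-V/def2-TZVPD. The electronic energies were corrected by a small network trained on like steps at the potential's target DFT level. Counting starts at the starting minimum, with gas-phase electronic energy; at the reactant end the molecules form one complex.

This step has an activation barrier of 12.4 kcal/mol. The blind guess of 14.0 kcal/mol for the barrier lies 1.6 kcal/mol over the calculated value. The step closes with a reaction energy that comes to -5.5 kcal/mol from the first minimum to the last, the products staying together as one complex. One arrangement and conformer of the partners was followed, and a lower one is not ruled out. Electronic energies include no zero-point energy, and a hydrogen moves in this step. A hydrogen bond that is not drawn joins a hydroxyl hydrogen of the substrate that stays on its atom to O4 at the start and at the saddle point. At the end of this path the imidazole has left the carbon; a shallow tetrahedral adduct on the way is not ruled out at the reference level.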